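The path starts at `C=[N+](C)[CH-]/C=C(\C)c1ccc(C#N)cc1`, and the reaction as drawn, with labels on the reacting atoms, is `C[N+:5](=[CH2:1])[CH-:8]/[CH:2]=[C:9](/c1ccc(C#N)cc1)[CH3:10]>>C[N:5]([CH3:1])/[CH:8]=[CH:2]\[C:9](c1ccc(C#N)cc1)=[CH2:10]`. As drawn, from left to right, this step is a [1,6] shift of hydrogen from a methyl group, cis to the dipole on the far carbon of the vinyl group, to the methylene end of a vinyl azomethine ylide, giving an N-methyl-1-aminodiene. In the reactant, N5 carries a formal positive charge, a methyl group and a double bond to C1, the methylene carbon. Its third neighbour, C8, carries the formal negative charge and a single bond to C2, and C2 is double-bonded to C9. C9 holds two further groups: a benzene ring with a cyano group para to the chain, and C10, a methyl carbon, one of whose three hydrogens is H10. Two bonds to hydrogen are drawn as changing: H10-C10 breaks and H10-C1 forms. The chain between the two carbons runs C10, C9, C2, C8, N5, C1, six atoms in all. C1 holds two hydrogens in the reactant and three in the product, while C10 holds three in the reactant and two in the product. The drawn bonds along that chain shift too: C10-C9 rises to a double bond, C9-C2 drops to a single bond, C2-C8 rises to a double bond, and N5-C1 drops to a single bond. The product, `[CH2:10]=[C:9](/[CH:2]=[CH:8]\[N:5](C)[CH3:1])c1ccc(C#N)cc1`, carries no formal charges, and N5 bears two methyl groups, one of them built on C1. The benzene ring and its cyano group are drawn alike on both sides.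

For the path, unless the sentence names something else, read every energy as electronic energy at B3LYP-D3(BJ)/def2-SVP in the gas phase and every barrier as measured from the minimum at the reactant end of the path. Throughout, the bond orders are of Wiberg's kind, in the IAO basis. The atoms to look at are H10, C1 and C10. 3% of the way along the stretch of the path in which the bonds change, the electronic energy at B3LYP-D3(BJ)/def2-SVP in the gas phase lies 1.0 kcal/mol above the minimum at the reactant end of the path; H10-C1 measures 1.89 Å (bond order 0.11), H10-C10 measures 1.13 Å (0.83). Where does the transition state lie? The transition state is reached at 41% of the stretch of the path in which the bonds change. How high is the barrier? The calculation finds a barrier of 3.5 kcal/mol in electronic energy above the minimum at the reactant end of the path at B3LYP-D3(BJ)/def2-SVP in the gas phase; beside it stands a barrier of 5.2 kcal/mol in electronic energy above the minimum at the reactant end of the path at ωB97M-V/def2-TZVP//B3LYP-D3(BJ)/def2-SVP in the gas phase. How far have the two bonds to H10 changed at the transition state? At the transition state the two forming and breaking bonds stand, on average, at 35% of their change in bond order; under 40% counts as early and over 60% as late, so it is early; the per cent of the stretch measures something else, the place on the way. Along the path the bonds change in one stage.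

The bonds to look at again are H10-C1 and H10-C10. 50% of the way along the stretch of the path in which the bonds change, the electronic energy at B3LYP-D3(BJ)/def2-SVP in the gas phase lies 1.9 kcal/mol above the minimum at the reactant end of the path; H10-C1 measures 1.36 Å (bond order 0.53), H10-C10 measures 1.41 Å (0.40). From the point at 50% of that stretch the energy has 21.2 kcal/mol yet to fall to the minimum at the product end of the path. The calculation gives a reaction energy of -19.3 kcal/mol in electronic energy between the minima at the two ends of the path at B3LYP-D3(BJ)/def2-SVP in the gas phase.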